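The question: how high is the barrier of the step below, and which different numbers can correctly be quoted for that one saddle point?

The reactant `O=c1oc(-c2cccc(F)c2)nn1C1CC1` holds a ring of five atoms. In the labelled reaction `O=[c:2]1[o:1][c:6](-c2cccc(F)c2)[n:7][n:9]1C1CC1>>O=[C:2]=[O:1].Fc1cccc([C:6]#[N+:7][N-:9]C2CC2)c1`, C2 carries the carbonyl oxygen and O1 links C2 to C6. C6 carries the phenyl ring with its fluorine, N9 carries the cyclopropyl group, and N7 stands between C6 and N9 and bears no group. As drawn, from left to right, this step is a loss of carbon dioxide from a 1,3,4-oxadiazol-2(3H)-one to a nitrile imine. C6-O1 and N9-C2 are the two bonds that break. C2 departs with O1 and the carbonyl oxygen in `O=C=O`, while C6, N7 and N9 stay together in `Fc1cccc(C#[N+][N-]C2CC2)c1`.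

How high is the saddle point between these two ends? From which minimum is that height counted? How does the number respond to another level on the same geometries, and to a surrounding solvent?

What follows is electronic energy at ωB97M-V/def2-TZVP on geometries from B3LYP-D3(BJ)/def2-SVP in the gas phase, with each barrier counted from the reactant at its lowest located minimum, wherever nothing else is named. On that count, the step faces a barrier that comes to 62.4 kcal/mol in electronic energy above the reactant at its lowest located minimum at ωB97M-V/def2-TZVP//B3LYP-D3(BJ)/def2-SVP in the gas phase.

One molecule enters the step, and the path has a reactant end of its own. That end is the other starting point, and the calculation finds a barrier that comes to 62.4 kcal/mol in electronic energy above the minimum at the reactant end of the path at ωB97M-V/def2-TZVP//B3LYP-D3(BJ)/def2-SVP in the gas phase.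

Now the level of theory. Level after level on the same structures (the saddle point and the minima on both sides, from B3LYP-D3(BJ)/def2-SVP), the barrier in electronic energy above the reactant at its lowest located minimum in the gas phase reads 55.7 kcal/mol at B3LYP-D3(BJ)/def2-SVP, 56.4 kcal/mol at B3LYP/6-31G(d), 61.9 kcal/mol at PBE0-D3(BJ)/def2-SVP, 60.5 kcal/mol at PBE0-D3(BJ)/def2-TZVP and 62.4 kcal/mol at ωB97M-V/def2-TZVP.

Each of these can also be set against the level that supplied the geometries. Taking the shifts one at a time, with B3LYP-D3(BJ)/def2-SVP as the reference, B3LYP/6-31G(d)//B3LYP-D3(BJ)/def2-SVP moves the barrier, counted from the reactant at its lowest located minimum, by no more than 0.7 kcal/mol, in electronic energy in the gas phase: the two values count as about the same. Next, with B3LYP-D3(BJ)/def2-SVP as the reference, PBE0-D3(BJ)/def2-SVP//B3LYP-D3(BJ)/def2-SVP gives a barrier, counted from the reactant at its lowest located minimum, that is 6.2 kcal/mol higher, in electronic energy in the gas phase. Last among the levels, with B3LYP-D3(BJ)/def2-SVP as the reference, PBE0-D3(BJ)/def2-TZVP//B3LYP-D3(BJ)/def2-SVP gives a barrier, counted from the reactant at its lowest located minimum, that is 4.8 kcal/mol higher, in electronic energy in the gas phase.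

The continuum models come at the end of the comparison, with two models for each of two solvents. To begin, at B3LYP-D3(BJ)/def2-SVP, in electronic energy, a conductor-like polarizable continuum model of acetonitrile in place of the gas phase lowers the barrier, counted from the reactant at its lowest located minimum, by 3.6 kcal/mol. Then, at B3LYP-D3(BJ)/def2-SVP, in electronic energy, the SMD (solvation model based on density) continuum model of acetonitrile in place of the gas phase lowers the barrier, counted from the reactant at its lowest located minimum, by 3.1 kcal/mol. Turning to the second solvent, at B3LYP-D3(BJ)/def2-SVP, in electronic energy, a conductor-like polarizable continuum model of toluene in place of the gas phase lowers the barrier, counted from the reactant at its lowest located minimum, by 1.9 kcal/mol. Finally, at B3LYP-D3(BJ)/def2-SVP, in electronic energy, the SMD (solvation model based on density) continuum model of toluene in place of the gas phase lowers the barrier, counted from the reactant at its lowest located minimum, by 1.5 kcal/mol.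

What remains is where the step leads. The path closes with a 47.7 kcal/mol reaction energy in electronic energy between the minima at the two ends of the path at ωB97M-V/def2-TZVP//B3LYP-D3(BJ)/def2-SVP in the gas phase. The same path has a 41.5 kcal/mol reaction energy in electronic energy between the minima at the two ends of the path at B3LYP-D3(BJ)/def2-SVP in the gas phase.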